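I start from the drawing: `CO/[CH:2]=[CH:3]/[CH:9]=[CH2:4].C1CC1[CH:6]=[S:8]>>CO[C@@H:2]1[CH:3]=[CH:9][CH2:4][S:8][C@H:6]1C1CC1`.

C2-C6 forms and C4-S8 forms. C6-S8 drops to a single bond. C2-C3 and C9-C4 each drop to a single bond, and C3-C9 rises to a double bond. The reacting atoms form a ring of six atoms at the transition state, and that transition state is exo.

The step drawn here, read from left to right, is a hetero-Diels-Alder reaction of a diene with a thiocarbonyl compound.

Now my questions. How high is the barrier of this step? Which number do I mean by that word, once the kind of energy, the level and the medium can each change?

I fix my terms now: what follows is electronic energy at ωB97M-V/def2-TZVP on geometries from B3LYP-D3(BJ)/def2-SVP in the gas phase, with each barrier counted from the separated molecules, wherever nothing else is named. I take this as my base: the saddle point has a 12.5 kcal/mol barrier at ωB97M-V/def2-TZVP//B3LYP-D3(BJ)/def2-SVP in the gas phase, in electronic energy, above the separated molecules.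

Next I walk through the kinds of energy, one at a time. With zero-point energy I have a 14.1 kcal/mol barrier at ωB97M-V/def2-TZVP//B3LYP-D3(BJ)/def2-SVP in the gas phase, in electronic energy with zero-point energy, above the separated molecules. I note the shift as well: going from electronic energy to electronic energy with zero-point energy at B3LYP-D3(BJ)/def2-SVP in the gas phase raises the barrier, counted from the separated molecules, by 1.6 kcal/mol.

Enthalpy is next, and I write down a 13.3 kcal/mol barrier at ωB97M-V/def2-TZVP//B3LYP-D3(BJ)/def2-SVP in the gas phase, in enthalpy, above the separated molecules. Its shift goes in my notes too: going from electronic energy to enthalpy at B3LYP-D3(BJ)/def2-SVP in the gas phase moves the barrier, counted from the separated molecules, by 0.8 kcal/mol: the two values count as about the same.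

Then free energy, with harmonic modes: I reach a 27.4 kcal/mol barrier at ωB97M-V/def2-TZVP//B3LYP-D3(BJ)/def2-SVP in the gas phase, in free energy (harmonic, 1 atm), above the separated molecules. Alongside it I keep the shift: going from electronic energy to free energy (harmonic, 1 atm) at B3LYP-D3(BJ)/def2-SVP in the gas phase raises the barrier, counted from the separated molecules, by 14.9 kcal/mol.

I swap in the other treatment of the low modes. Now I have a 28.0 kcal/mol barrier at ωB97M-V/def2-TZVP//B3LYP-D3(BJ)/def2-SVP in the gas phase, in free energy (low modes after Grimme, 1 atm), above the separated molecules. Its shift comes with it: going from electronic energy to free energy (low modes after Grimme, 1 atm) at B3LYP-D3(BJ)/def2-SVP in the gas phase raises the barrier, counted from the separated molecules, by 15.5 kcal/mol.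

A standard state fixes the concentration of each dissolved species to which a free energy refers.

I move to that standard state and get a 25.5 kcal/mol barrier at ωB97M-V/def2-TZVP//B3LYP-D3(BJ)/def2-SVP in the gas phase, in free energy (harmonic, 1 M), above the separated molecules. Its shift is this: going from electronic energy to free energy (harmonic, 1 M) at B3LYP-D3(BJ)/def2-SVP in the gas phase raises the barrier, counted from the separated molecules, by 13.0 kcal/mol.

I bring back the low modes and arrive at a 26.1 kcal/mol barrier at ωB97M-V/def2-TZVP//B3LYP-D3(BJ)/def2-SVP in the gas phase, in free energy (low modes after Grimme, 1 M), above the separated molecules. I write that shift down too: going from electronic energy to free energy (low modes after Grimme, 1 M) at B3LYP-D3(BJ)/def2-SVP in the gas phase raises the barrier, counted from the separated molecules, by 13.6 kcal/mol.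

Now I hold the geometries still and change the level. Side by side, the barrier in electronic energy above the separated molecules in the gas phase, always with the saddle point and the minima on both sides as optimised at B3LYP-D3(BJ)/def2-SVP, comes to 6.7 kcal/mol at B3LYP-D3(BJ)/def2-SVP, 10.2 kcal/mol at B3LYP-D3(BJ)/def2-TZVP, 10.2 kcal/mol at M06-2X/6-311+G(d,p), 9.0 kcal/mol at M06-2X/6-31G(d) and 12.5 kcal/mol at ωB97M-V/def2-TZVP.

I take each shift against the geometry's own level in turn. I start with the same functional: going from B3LYP-D3(BJ)/def2-SVP to B3LYP-D3(BJ)/def2-TZVP//B3LYP-D3(BJ)/def2-SVP, in electronic energy in the gas phase, raises the barrier, counted from the separated molecules, by 3.5 kcal/mol. Next comes the other functional: going from B3LYP-D3(BJ)/def2-SVP to M06-2X/6-311+G(d,p)//B3LYP-D3(BJ)/def2-SVP, in electronic energy in the gas phase, raises the barrier, counted from the separated molecules, by 3.5 kcal/mol. That functional has its other basis as well: going from B3LYP-D3(BJ)/def2-SVP to M06-2X/6-31G(d)//B3LYP-D3(BJ)/def2-SVP, in electronic energy in the gas phase, raises the barrier, counted from the separated molecules, by 2.3 kcal/mol.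

The medium is my final variable. With one continuum model, going from the gas phase to a conductor-like polarizable continuum model of acetonitrile at B3LYP-D3(BJ)/def2-SVP, in electronic energy, raises the barrier, counted from the separated molecules, by 1.1 kcal/mol. With the second model of that solvent, going from the gas phase to the SMD (solvation model based on density) continuum model of acetonitrile at B3LYP-D3(BJ)/def2-SVP, in electronic energy, raises the barrier, counted from the separated molecules, by 1.2 kcal/mol. The other solvent has one entry: going from the gas phase to a conductor-like polarizable continuum model of toluene at B3LYP-D3(BJ)/def2-SVP, in electronic energy, moves the barrier, counted from the separated molecules, by 0.6 kcal/mol: the two values count as about the same.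

Where does the step lead?

The step ends with a reaction energy of -29.3 kcal/mol at ωB97M-V/def2-TZVP//B3LYP-D3(BJ)/def2-SVP in the gas phase, in electronic energy, between the minima at the two ends of the path.

A second calculation gives a reaction energy of -23.2 kcal/mol at B3LYP-D3(BJ)/def2-SVP in the gas phase, in electronic energy, between the minima at the two ends of the path.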